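On seeing the two structures, the forecaster thought of a cycloaddition in which a three-atom unit adds across an alkene in one step. What can be read off the drawings is this: partner A is `CC(C)[C:2]#[N+:5][O-:1]`, which bears O1, C2 and N5, and partner B is `C/[CH:7]=[CH:9]/[N+](=O)[O-]`, which bears C7 and C9. In the product `CC(C)[C:2]1=[N:5][O:1][C@H:9]([N+](=O)[O-])[C@H:7]1C` a five-membered ring has been closed. C2-C7 forms and O1-C9 forms. The isopropyl group stays on C2, the methyl group on C7 and the nitro group on C9.

The forecaster mistook C2 for the nucleophilic end of its molecule; in a nitrile oxide that end is the oxygen. It reasoned that O1 would be slow to attack a carbon that carries a nitro group. The methyl-bearing carbon was thought to be the alkene position most depleted through conjugation with the nitro group. Building on its mistake about C2, the forecaster concluded that the filled orbital of the three-atom unit and the empty orbital of the alkene should meet chiefly at these two carbons. The carbon-carbon contact was therefore expected to be moderately short at the saddle point, while the oxygen-carbon contact was expected to stay clearly longer. As to the height of the climb, the forecaster argued that cycloadditions of this type should cost little. It thought that the nitro group would stabilise charge building up next to it, and that this would bring the cost down further. Finally, the forecaster assumed a strong release of energy from trading two pi bonds for two sigma bonds, so the saddle point should come early.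

The geometry of the saddle point is the natural place to start, where the reacting atoms make up a ring of five. For the carbon-carbon contact the optimised structure has C2-C7 measuring 2.09 Å at the transition state, to be set beside C2-C7 measuring 1.52 Å at the product end of the path. The blind forecast of 2.20 Å for C2-C7 at the transition state is 0.11 Å longer than the calculated value and counts as a hit. The second contact runs from the oxygen to the carbon that bears the nitro group, and here the saddle point shows O1-C9 measuring 2.32 Å; the ring, once closed, has O1-C9 measuring 1.40 Å at the product end of the path. On this distance, the blind forecast of 2.60 Å for O1-C9 at the transition state is 0.28 Å longer than the calculated value.

Lengths alone do not say how much bonding is present, and bond orders are the complementary gauge. A word on definitions is needed: by bond order is meant the Wiberg bond order in the IAO basis, by charge the IAO charge, at B3LYP-D3(BJ)/def2-SVP. In these terms C2-C7 has made 36% of its change in bond order at the transition state, and O1-C9 has made 21% of its change in bond order. The calculation also follows the whole path, on which along the path C2-C7 changes before O1-C9, and the path has a single stage. The bonds inside the two partners respond as well: the analysis gives a bond order of 2.08 for C2-N5 at the transition state and a bond order of 1.53 for C7-C9. Pooled over both new contacts, on average the two forming bonds stand at 29% of their change in bond order. Regarding the position of the saddle point along the path, the blind forecast that the transition state would be early holds: this is an early transition state.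

The orbital energies of the separate partners bear on the direction of the interaction, and the gap from the HOMO of partner B to the LUMO of partner A at B3LYP-D3(BJ)/def2-SVP, 8.6 eV, is larger than the gap from the HOMO of partner A to the LUMO of partner B at B3LYP-D3(BJ)/def2-SVP, 4.3 eV. The charge analysis adds that partner A has given up 0.07 e of charge at the transition state.

Energies come last, and their convention must be fixed beforehand: barriers are counted from the complex of the two partners; unless something else is named they are given in electronic energy, in the gas phase, at PBE0-D3(BJ)/def2-TZVP//B3LYP-D3(BJ)/def2-SVP. The closure of the ring is accompanied by a reaction energy in electronic energy between the minima at the two ends of the path at PBE0-D3(BJ)/def2-TZVP//B3LYP-D3(BJ)/def2-SVP in the gas phase that comes to -36.9 kcal/mol. A decomposition of the saddle-point energy into the cost of deforming each partner is available, and the electronic distortion energy of partner A at B3LYP-D3(BJ)/def2-SVP in the gas phase, 18.7 kcal/mol, is larger than that of partner B, 7.2 kcal/mol. Against these costs stands an electronic interaction energy of -18.8 kcal/mol between the two distorted partners at the transition state at B3LYP-D3(BJ)/def2-SVP in the gas phase. What a single functional shows about the climb is limited, and the spread among functionals on one fixed geometry is part of the result. Among them is a barrier of 23.9 kcal/mol in electronic energy above the complex of the two partners at M06-2X/def2-TZVP//B3LYP-D3(BJ)/def2-SVP in the gas phase. Another functional yields a barrier of 20.9 kcal/mol in electronic energy above the complex of the two partners at ωB97X-D/def2-SVP//B3LYP-D3(BJ)/def2-SVP in the gas phase. The reference treatment of this discussion arrives at a barrier of 17.2 kcal/mol in electronic energy above the complex of the two partners at PBE0-D3(BJ)/def2-TZVP//B3LYP-D3(BJ)/def2-SVP in the gas phase. The blind forecast of 9.0 kcal/mol for the barrier in electronic energy above the complex of the two partners at PBE0-D3(BJ)/def2-TZVP//B3LYP-D3(BJ)/def2-SVP in the gas phase lies 8.2 kcal/mol under the calculated value.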